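Which groups sit on or next to the reacting atoms? Drawn with its labels, the step is `C/[CH:6]=[CH:9]/[CH2:4][SiH2:7]c1ccccc1F>>C[C@H:6]([CH:9]=[CH2:4])[SiH2:7]c1ccccc1F`. In the reactant, C4 is a methylene carbon with two hydrogens, bonded to Si7 and to C9. C9 carries one hydrogen and is double-bonded to C6. C6 carries one hydrogen and a methyl group, and the methyl group and C4 stand trans across the C9-C6 double bond. Si7 carries two hydrogens and an aryl group: a benzene ring with a fluorine on the ring carbon next to the one bonded to silicon. Two ring carbons therefore lie between Si7 and the fluorine.

As drawn, from left to right, this step is a 1,3-silyl shift of an allylsilane.

Which bonds change between the two drawn structures? Si7-C6 forms. Si7-C4 breaks. C4-C9 rises to a double bond. C9-C6 drops to a single bond. Silicon is bonded to C4 on the left and to C6 on the right, so it changes ends on the chain of three carbons, C4, C9 and C6, and the double bond changes place along that chain.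

What stays in place? The methyl group stays on C6, and the two hydrogens stay on C4. Si7 keeps its two hydrogens and its aryl group. No bond of the ring changes, and no hydrogen moves from one atom to another.

What does the product look like at those same atoms? C4 is now the terminal methylene carbon of a vinyl group, and C9 is its neighbour with one hydrogen. C6 bears four different groups: the methyl group, a hydrogen, Si7 and C9. It is a stereocentre, drawn with one configuration, and the reactant has no stereocentre.

How do the two ends of the chain differ? The carbon that loses silicon bears only hydrogens besides its chain neighbour. The carbon that gains silicon bears a methyl group. Silicon thus sits on a primary carbon in the reactant and on a secondary carbon in the product.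

At B3LYP-D3(BJ)/def2-SVP in the gas phase: electronic energies, counted from the minimum at the reactant end of the path; a bond's progress is the share made of its change in Wiberg bond order between the path's two ends. The barrier comes to 50.6 kcal/mol, the reaction energy to +4.4 kcal/mol. The saddle point has Si7-C6 at 2.30 Å (bond order 0.28) and Si7-C4 at 2.32 Å (bond order 0.27).

On the mean the two forming and breaking bonds have come 51% of their way at the saddle point; the 45 steps of its class computed alike show a median of 52%, eight of ten between 50% and 54%: this step lies at the lower edge of that span, within a point of its end. Of these steps the half with a reaction energy of +4.2 kcal/mol or under has its saddle points at a median of 51%, the other half at 53%: in this class the bonds have come less far at the saddle points of the less uphill steps; this step is of the more uphill half. Three classes, computed alike and ordered by their median reaction energies, each with that median and, behind it, the median of how far the bonds have come at its saddle points: a ring closure of an N-acyl nitrile imine to a 1,3,4-oxadiazole, 44 steps: -31.9 kcal/mol, 16%; a 1,3-dipolar cycloaddition of a nitrone to an alkene, 397 steps: -20.2 kcal/mol, 39%; this step's class, 45 steps: +4.2 kcal/mol, 52%. In 0 of every 100 steps of this step's class the bond that stands in Si7-C6's place is further along at the saddle point than the one in Si7-C4's, in 100 the other way round; in 0 the two are level or no call can be made; in this step Si7-C4 is the further along. On a next step of this step's class allow for 2 points to either side of the class's median: eight of ten or more of its steps lie within that; less far the less uphill that next step is. At the more reliable ωB97M-V/def2-TZVP the median reaction energy for the ring closure of an N-acyl nitrile imine to a 1,3,4-oxadiazole would be about -41 kcal/mol in place of -31.9 kcal/mol.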